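Take the reaction as drawn: `C[CH:1]([C:8](N)=[O:2])[C:3](N)=O>>C/[CH:1]=[C:8](\N)[O:2][C:3](N)=O`. What sits on the reacting atoms? On the left, C1 carries a methyl group, a hydrogen and two amide groups, one joined through C8 and one through C3. C8 bears an amino group and the carbonyl oxygen O2. C3 bears an amino group and a carbonyl oxygen of its own. On the right, C1 still holds its methyl group and its hydrogen, but C3 now hangs on O2, and C1 is double-bonded to C8.

Which bonds change, then? C3-O2 forms and C1-C3 breaks. C1-C8 rises to a double bond, and C8-O2 drops to a single bond. So one amide carbon travels from carbon to oxygen within the same molecule. At the saddle point, the reacting atoms C1, C3, O2 and C8 form a ring of four atoms.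

The saddle point and the minima on both sides were optimised at B3LYP-D3(BJ)/def2-SVP in the gas phase. Each other level you meet here is a single point on those optimised structures. That leaves you with open questions. How high is this saddle point? Where does the product end of the path lie? And how far does the barrier differ from one level to the next?

Barriers are counted from the minimum at the reactant end of the path; unless something else is named they are given in electronic energy, in the gas phase, at B3LYP-D3(BJ)/def2-SVP. For this shift of C3 onto O2, the calculation gives a 67.6 kcal/mol barrier in electronic energy above the minimum at the reactant end of the path at B3LYP-D3(BJ)/def2-SVP in the gas phase. What about the other levels? Take the one with the same basis set next, which yields a 66.9 kcal/mol barrier in electronic energy above the minimum at the reactant end of the path at B3LYP/def2-SVP//B3LYP-D3(BJ)/def2-SVP in the gas phase. The remaining level, with its different functional and basis set, brings a 68.2 kcal/mol barrier in electronic energy above the minimum at the reactant end of the path at ωB97M-V/def2-TZVP//B3LYP-D3(BJ)/def2-SVP in the gas phase.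

Now look at the far end of the path, taking the levels in the same order. The optimisation level gives you a 23.9 kcal/mol reaction energy in electronic energy between the minima at the two ends of the path at B3LYP-D3(BJ)/def2-SVP in the gas phase. Next in line stands a 22.2 kcal/mol reaction energy in electronic energy between the minima at the two ends of the path at B3LYP/def2-SVP//B3LYP-D3(BJ)/def2-SVP in the gas phase. The last of the three brings a 23.7 kcal/mol reaction energy in electronic energy between the minima at the two ends of the path at ωB97M-V/def2-TZVP//B3LYP-D3(BJ)/def2-SVP in the gas phase.

So how far apart are the barriers? Begin with the level that shares the basis set. Going from B3LYP-D3(BJ)/def2-SVP to B3LYP/def2-SVP//B3LYP-D3(BJ)/def2-SVP, in electronic energy in the gas phase, moves the barrier, counted from the minimum at the reactant end of the path, by 0.6 kcal/mol, which counts as about the same. And the level with the other basis set? Going from B3LYP-D3(BJ)/def2-SVP to ωB97M-V/def2-TZVP//B3LYP-D3(BJ)/def2-SVP, in electronic energy in the gas phase, moves the barrier, counted from the minimum at the reactant end of the path, by 0.6 kcal/mol, which counts as about the same.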